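`C[CH:6]=[CH2:1].N[CH:5]=[C:7]=O`

Start with the ring of four atoms at the saddle point: C6, C5, C7 and C1. Where do those atoms come from? On one side you have `[CH2:1]=[CH:6]C`, in which C6 carries the methyl group and C1 is the methylene end of the double bond. On the other side you have `N[CH:5]=[C:7]=O`, in which C5 carries the amino group and C7 is the carbon that holds the oxygen. Which bonds change? C6-C5 forms and C1-C7 forms, while C6-C1 drops to a single bond and C5-C7 drops to a single bond. The product is `C[C@H:6]1[CH2:1][C:7](=O)[C@H:5]1N`, drawn with a ring of four carbon atoms, the oxygen on C7 and the amino group on C5.

The saddle point and the minima on both sides were optimised at B3LYP-D3(BJ)/def2-SVP, and every other level here is a single point on those geometries. So you have two questions. How high is the barrier at the geometry's own level? And what do the other levels give?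

One convention comes before any number: energies are given in electronic energy at B3LYP-D3(BJ)/def2-SVP in the gas phase, unless something else is named, and a barrier is counted from the separated molecules. For the geometry's own level, the calculation finds a barrier of 8.5 kcal/mol in electronic energy above the separated molecules at B3LYP-D3(BJ)/def2-SVP in the gas phase. Next comes a barrier of 14.0 kcal/mol in electronic energy above the separated molecules at B3LYP/def2-SVP//B3LYP-D3(BJ)/def2-SVP in the gas phase. The remaining single point yields a barrier of 12.3 kcal/mol in electronic energy above the separated molecules at M06-2X/def2-TZVP//B3LYP-D3(BJ)/def2-SVP in the gas phase.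

How large is each shift against the geometry's own level? Take the levels in the same order. In electronic energy in the gas phase, the change from B3LYP-D3(BJ)/def2-SVP to B3LYP/def2-SVP//B3LYP-D3(BJ)/def2-SVP raises the barrier, counted from the separated molecules, by 5.5 kcal/mol. And for the remaining level, in electronic energy in the gas phase, the change from B3LYP-D3(BJ)/def2-SVP to M06-2X/def2-TZVP//B3LYP-D3(BJ)/def2-SVP raises the barrier, counted from the separated molecules, by 3.8 kcal/mol.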